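The forecaster thought of the carbon with two fluorine atoms when it saw this reaction: `[F:4][C:8][F:2].CC[C:9]#[C:3]c1ccc(F)cc1>>CC[C:9]1=[C:3](c2ccc(F)cc2)[C@@:8]1([F:4])[F:2]`. As drawn, from left to right, this step is an addition of a singlet carbene to an alkyne (a cyclopropene forms). Partner A is `[F:4][C:8][F:2]`, which bears F2, F4 and C8, and partner B is `CC[C:9]#[C:3]c1ccc(F)cc1`, which bears C3 and C9.

Which bonds have to change? In the drawing, C8 ends up bonded to both carbons of the triple bond, so C8-C9 and C8-C3 form in this step and C9-C3 drops to a double bond. The product is a three-membered ring with the two fluorine atoms on its saturated carbon. C9 carries the ethyl group, and C3 carries the fluorophenyl ring.

How hard should the attack be? The forecaster reasoned that the lone pairs of the two fluorine atoms should stabilise the empty p orbital on C8. It concluded that partner A would be a weaker electrophile for that reason. It judged an alkyne to be a poorer partner than an alkene for such a carbene. It thought the aryl group on C3 would lower the energy of the pi system and make electrophilic attack somewhat harder, which is probably mistaken, since a conjugated aryl group normally raises the highest filled pi orbital. The forecaster inferred that the step should have a definite barrier above the complex of the two partners.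

Where should C8 go? The forecaster mistakenly pictured the carbene arriving with its filled orbital aimed at the alkyne pi bond, whereas such a carbene leads with its empty p orbital. It expected an uneven approach. It reasoned that the ethyl group should raise the pi orbital energy a little. It thought C9 would be the richer in electrons and the less encumbered of the two alkyne carbons. C8 should therefore lean toward C9, while the bond to C3 should trail. The forecaster guessed that both forming distances would still be long at the saddle point, with the one to C3 the longer.

How far along the path should the saddle point lie? The forecaster reasoned that the carbene would still have to pivot at that stage. It concluded that the transition state should be early.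

How high is the climb? Unless something else is named, an energy here is a free energy (low modes after Grimme, 1 M) at ωB97M-V/def2-TZVP on geometries from B3LYP-D3(BJ)/def2-SVP in the gas phase, and a barrier is counted from the complex of the two partners. The path runs in one stage, and its saddle point has a single imaginary frequency of 310i cm-1. The calculation gives a barrier of 12.5 kcal/mol in free energy (low modes after Grimme, 1 M) above the complex of the two partners at ωB97M-V/def2-TZVP//B3LYP-D3(BJ)/def2-SVP in the gas phase. The blind forecast of 20.0 kcal/mol for the barrier in free energy (low modes after Grimme, 1 M) above the complex of the two partners at ωB97M-V/def2-TZVP//B3LYP-D3(BJ)/def2-SVP in the gas phase came out 7.5 kcal/mol too high. For the step as a whole, the computed result is a reaction energy in free energy (low modes after Grimme, 1 M) between the minima at the two ends of the path at ωB97M-V/def2-TZVP//B3LYP-D3(BJ)/def2-SVP in the gas phase that comes to -43.8 kcal/mol.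

What do the two forming bonds look like? The closed ring has C8-C9 measuring 1.45 Å at the product end of the path and C8-C3 measuring 1.45 Å. For the bond to the ethyl-bearing carbon, the optimised structure has C8-C9 measuring 2.48 Å at the transition state. The forecast of 2.20 Å for C8-C9 came out 0.28 Å too short.

The bond to the aryl-bearing carbon comes next, with C8-C3 measuring 2.02 Å in the same optimised structure. The forecast of 2.50 Å for C8-C3 came out 0.48 Å too long.

What moves in the imaginary mode? Of the stretching of the two forming bonds in the imaginary mode, C8-C3 makes up 80%.

How far have the bonds come? By bond order is meant the Wiberg bond order in the IAO basis, by charge the IAO charge, at B3LYP-D3(BJ)/def2-SVP. The calculation has C8-C9 with a bond order of 0.29 at the transition state and C8-C3 with a bond order of 0.37, beside C9-C3 with a bond order of 2.36. The two bonds to fluorine appear as F4-C8 with a bond order of 1.04 and C8-F2 with a bond order of 1.05.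

Has charge moved between the two molecules? Partner A has taken up 0.15 e of charge at the transition state, and partner B has given up 0.15 e of charge at the transition state.

Where, then, does the saddle point stand on the path? C8-C9 stands at 27% of its change in bond order at the transition state, and C8-C3 stands at 36% of its change in bond order. The two forming bonds have made 31% of their change in bond order on average. The blind forecast that the transition state would be early holds: the transition state is early.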